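Two bonds have to change in `n1c(O)n2c(C)nc(Cc3ccccc3)c2[n:2]c1.C[CH2:4][Br:7]>>c12[n+:2](cnc(n1c(nc2Cc1ccccc1)C)O)[CH2:4]C.[Br-:7]`: N2-C4 forms and C4-Br7 breaks. In kind, the step is a displacement of halide from an alkyl halide by the ring nitrogen of a pyridine-type ring.

What has to be known about the structures before any number means something? The substrate is built from a five-membered and a six-membered ring, fused through one nitrogen and one carbon. N2 is bonded to that shared carbon and to a ring carbon bearing hydrogen. The next carbon of the other ring, beyond the shared carbon, bears the benzyl group. The hydroxy group and the methyl group each stand on a ring carbon beside the shared nitrogen. C4 is a methylene carbon that carries a methyl group and Br7. In the product, N2 bears a formal positive charge, and Br7 is a bromide ion.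

A length at the saddle point needs something to be set against. The reactant has C4-Br7 at 1.96 Å at the path's reactant end, and the product has N2-C4 at 1.49 Å at the product end of the path. What does the saddle point itself look like? Its optimised structure has 1.92 Å for N2-C4 and 2.56 Å for C4-Br7 in the transition structure. Are N2, C4 and Br7 in line there? The same structure shows an angle N2-C4-Br7 of 165° at the saddle.

Lengths of two different bonds are hard to judge by eye, so how far has each bond changed? Here the charges and the Wiberg bond orders are those of GFN2-xTB. The saddle point carries an N2-C4 bond order of 0.37 at the saddle point and a C4-Br7 bond order of 0.50. Which of the two molecules gives up electrons? In the calculation, the substrate has given up charge at the saddle point, and the bromoethane has taken up charge at the saddle point.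

One question remains: how high does this transition state stand? Here the measure is gas-phase free energy (Grimme's treatment of low modes, 298 K, 1 atm), from the complex of the two partners, save where noted. Behind the energies and structures stands OrbMol v2, which is a neural network potential. For this step, the calculation arrives at a 37.1 kcal/mol barrier. One starting conformer stands behind the barrier. The potential stands in for ωB97M-V with def2-TZVPD.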